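Step to work through: `C[CH2:2]/[CH:9]=[N:3]\[CH2:8]N>>N[CH:8]=[N+:3]=[CH-:9].C[CH3:2]`.

The forecaster pictured one concerted fragmentation on seeing these structures: H8 would pass from C8 to C2 while C2-C9 would come apart.

What the drawing gives for free: C2 is the methylene carbon of the ethyl group, C9 is the imine carbon, and N3 links C9 to C8, which carries the amino group. C2-C9 breaks, C8-H8 breaks, and C2-H8 forms. C8-N3 rises to a double bond. One product is ethane. The other has a formal positive charge on N3 and a formal negative charge on C9, and C9 there bears one hydrogen and no substituent.

The forecaster reasoned that this dipole would lie far above the imine it comes from. It reasoned that forming ethane would pay back only part of that, and it concluded that the step should be strongly endothermic. The forecaster judged that the bare C9 end would keep the product high in energy. The forecaster argued that an unactivated carbon-carbon single bond would need heavy stretching before the new carbon-hydrogen bond was worth anything. A transition state resembling the products should then appear, with the carbon-carbon bond largely broken and H8 mostly handed over to C2. The forecaster expected a barrier well above ordinary pericyclic values. It guessed one distance for C2-C9 and one for C2-H8 to suit that picture, and it concluded that the transition state would be late.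

Now the calculation. The level is ωB97M-V/def2-TZVP//B3LYP-D3(BJ)/def2-SVP in the gas phase and the energies are given in electronic energy, unless something else is named; a barrier is counted from the minimum at the reactant end of the path. The energy balance of the step comes out as a reaction energy in electronic energy between the minima at the two ends of the path at ωB97M-V/def2-TZVP//B3LYP-D3(BJ)/def2-SVP in the gas phase that comes to 47.0 kcal/mol. For the climb itself, the calculation arrives at a barrier in electronic energy above the minimum at the reactant end of the path at ωB97M-V/def2-TZVP//B3LYP-D3(BJ)/def2-SVP in the gas phase that comes to 93.7 kcal/mol. The blind forecast of 65.0 kcal/mol for the barrier in electronic energy above the minimum at the reactant end of the path at ωB97M-V/def2-TZVP//B3LYP-D3(BJ)/def2-SVP in the gas phase lies 28.7 kcal/mol under the calculated value.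

Next, the motion at the top of the climb. The transition state has a single imaginary frequency of 1249i cm-1. In that mode, C2-H8 makes up 53% of the stretching of the three forming and breaking bonds in the imaginary mode, and C8-H8 makes up 47% of the stretching of the three forming and breaking bonds in the imaginary mode. C2-C9 makes up 0% of the stretching of the three forming and breaking bonds in the imaginary mode.

Then the distances, bond by bond. The new bond to H8 settles at a C2-H8 distance of 1.10 Å at the product end of the path, against a C2-H8 distance of 1.44 Å at the transition state. The forecast of 1.35 Å for C2-H8 is 0.09 Å shorter than the calculated value and counts as a hit.

For the carbon-carbon bond, the path runs from a C2-C9 distance of 1.51 Å at the reactant end of the path to a C2-C9 distance of 2.51 Å at the transition state. The forecast of 2.20 Å for C2-C9 is 0.31 Å shorter than the calculated value.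

The departing hydrogen on C8 goes from a C8-H8 distance of 1.11 Å at the reactant end of the path to a C8-H8 distance of 1.32 Å at the transition state.

How far has each bond come? By bond order is meant the Wiberg bond order in the IAO basis, by charge the IAO charge, at B3LYP-D3(BJ)/def2-SVP. The optimised structure has a C2-H8 bond order of 0.45 at the transition state, a C2-C9 bond order of 0.33 and a C8-H8 bond order of 0.50. Beside these stands a C8-N3 bond order of 1.09. As progress, C2-H8 stands at 47% of its change in bond order. For the two bonds that break, C2-C9 stands at 67% of its change in bond order, while C8-H8 stands at 46% of its change in bond order. At the transition state, C8-H8 is less advanced than C2-C9. The three forming and breaking bonds have made 53% of their change in bond order on average at the transition state. The blind forecast that the transition state would be late does not hold: the transition state is central.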